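Start with what sits on the atoms that react. The ketene `C[CH:3]=[C:5]=O` has a methyl group on C3, and right next to it stands C5, the central ketene carbon. The aldehyde `CC[CH:1]=[O:9]` has an ethyl group on its carbonyl carbon C1, and O9 is its carbonyl oxygen. The two molecules end up as `CC[C@H:1]1[C@H:3](C)[C:5](=O)[O:9]1`. The new bonds are C3-C1 and C5-O9, while C3-C5 and C1-O9 each drop to a single bond. The product has a four-membered ring, and the methyl and ethyl groups both end up on it.

The step drawn here, read from left to right, is a [2+2] cycloaddition of a ketene with a carbonyl compound to a beta-lactone.

What would a chemist guess from the drawing alone? The forecaster reasoned that a polar transition structure would have no Lewis acid or solvent to support it. It expected the barrier to carry that cost. The forecaster reasoned that turning two pi bonds into two sigma bonds should release energy. It thought the four-membered ring would give a good part of that gain back.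

Now for the numbers. Throughout, barriers are counted from the separated molecules; unless something else is named they are given in electronic energy, in the gas phase, at ωB97M-V/def2-TZVP//B3LYP-D3(BJ)/def2-SVP. For this step the calculation has a barrier in electronic energy above the separated molecules at ωB97M-V/def2-TZVP//B3LYP-D3(BJ)/def2-SVP in the gas phase that comes to 23.1 kcal/mol. Concerning that climb, the blind forecast of 34.0 kcal/mol for the barrier in electronic energy above the separated molecules at ωB97M-V/def2-TZVP//B3LYP-D3(BJ)/def2-SVP in the gas phase lies 10.9 kcal/mol over the calculated value.

The same saddle point can be quoted in other kinds of energy, so it pays to walk along them one at a time. The first stop is a barrier in electronic energy with zero-point energy above the separated molecules at ωB97M-V/def2-TZVP//B3LYP-D3(BJ)/def2-SVP in the gas phase that comes to 24.7 kcal/mol. Next comes a barrier in enthalpy above the separated molecules at ωB97M-V/def2-TZVP//B3LYP-D3(BJ)/def2-SVP in the gas phase that comes to 24.0 kcal/mol.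

The calculation lists a barrier in free energy (harmonic, 1 atm) above the separated molecules at ωB97M-V/def2-TZVP//B3LYP-D3(BJ)/def2-SVP in the gas phase that comes to 36.6 kcal/mol. The free energy of activation is the free-energy difference between the transition state and the starting point, and it is the figure that bears on the rate of a step. Treating the low modes separately brings a barrier in free energy (low modes after Grimme, 1 atm) above the separated molecules at ωB97M-V/def2-TZVP//B3LYP-D3(BJ)/def2-SVP in the gas phase that comes to 37.2 kcal/mol. The switch of standard state appears in a barrier in free energy (harmonic, 1 M) above the separated molecules at ωB97M-V/def2-TZVP//B3LYP-D3(BJ)/def2-SVP in the gas phase that comes to 34.7 kcal/mol. With both changes in place, the line ends on a barrier in free energy (low modes after Grimme, 1 M) above the separated molecules at ωB97M-V/def2-TZVP//B3LYP-D3(BJ)/def2-SVP in the gas phase that comes to 35.3 kcal/mol.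

Then there is the question of where to start counting. A second starting point gives a barrier in electronic energy above the complex of the two partners at ωB97M-V/def2-TZVP//B3LYP-D3(BJ)/def2-SVP in the gas phase that comes to 26.0 kcal/mol. Two partners can sit together in a complex before they react, and that minimum is a starting point of its own. The same starting point also carries a barrier in free energy (low modes after Grimme, 1 atm) above the complex of the two partners at ωB97M-V/def2-TZVP//B3LYP-D3(BJ)/def2-SVP in the gas phase that comes to 28.8 kcal/mol.

The two starting points can also be set side by side directly. Counted from the complex of the two partners the barrier in electronic energy at B3LYP-D3(BJ)/def2-SVP in the gas phase is 4.5 kcal/mol higher than counted from the separated molecules. Keep basis-set superposition in mind: with a double-zeta basis, partners that sit close use each other's basis functions, so the complex and the saddle point both come out a few kcal/mol too low relative to the separated molecules.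

Where does the step lead? It closes with a -31.4 kcal/mol reaction energy in electronic energy between the minima at the two ends of the path at ωB97M-V/def2-TZVP//B3LYP-D3(BJ)/def2-SVP in the gas phase. Beside that stands a -28.6 kcal/mol reaction energy in electronic energy between the minima at the two ends of the path at B3LYP-D3(BJ)/def2-SVP in the gas phase. A third figure is a -34.4 kcal/mol reaction energy in electronic energy between the separate, relaxed molecules of the two sides at ωB97M-V/def2-TZVP//B3LYP-D3(BJ)/def2-SVP in the gas phase. The blind forecast of -24.0 kcal/mol for the reaction energy in electronic energy between the separate, relaxed molecules of the two sides at ωB97M-V/def2-TZVP//B3LYP-D3(BJ)/def2-SVP in the gas phase lies 10.4 kcal/mol over the calculated value.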